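For the step `C[Se@:9](=[O:7])[C:3](C)(Cc1cccnc1)[CH3:6]>>C[Se:9][OH:7].C[C:3](Cc1cccnc1)=[CH2:6]`, which bonds change, what barrier does it have in two kinds of calculation, and what allowance does a next step of its class take? H6-O7 has to be made, and H6-C6 and C3-Se9 have to be broken. As drawn, from left to right, this step is a selenoxide syn elimination. The reactant is a single molecule. Its selenium atom Se9 is drawn as a stereocentre and bears a methyl group, the oxygen O7 by a double bond, and the carbon C3. Beyond Se9, C3 carries two methyl groups and a methylene group that links it to a pyridine ring, with one ring carbon between the point of attachment and the ring nitrogen. One of the two methyl groups is C6, and H6 is one of its three hydrogens. The reacting atoms form one chain: O7 on Se9, Se9 on C3, C3 on C6, C6 on H6. Two molecules result. In one, H6-O7 is the new bond, Se9-O7 drops to a single bond, and Se9 bears its methyl group and O7. In the other, C6-C3 rises to a double bond, with C6 a methylene end and C3 bearing the remaining methyl group and the pyridylmethyl group. Barriers from the reactant at its lowest located minimum, in electronic energy, in the gas phase, on geometries optimised at B3LYP-D3(BJ)/def2-SVP. 27.5 kcal/mol at M06-2X/def2-TZVP, 27.8 kcal/mol at ωB97M-V/def2-TZVP: this step's barrier moves by +0.3 kcal/mol between the two. The moves of 151 steps computed alike in its class have the median +0.7 kcal/mol; the middle eight tenths reach from +0.4 kcal/mol to +1.1 kcal/mol: this step lies under the lower end of that span. The class's median added to the barrier at M06-2X/def2-TZVP estimates the barrier at ωB97M-V/def2-TZVP for a next step computed alike, 0.4 kcal/mol being the allowance: it held in eight of ten or more of these steps. With no median added, this step's two barriers, 27.5 kcal/mol and 27.8 kcal/mol, are 0.3 kcal/mol apart; after the median is added the sum, 28.2 kcal/mol, stands 0.4 kcal/mol away, within the allowance; for this one step adding the median widens the miss; the allowance is the longer of the span's two sides from the median, so a step beyond the end nearer the median can still lie within the allowance. The 151 steps counted include this step.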